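What is the barrier of the step `c12c(n(CN(CC3CCCC3)C)c(=O)o2)c[c:5](cc1)[Cl:9].Fc1cc[c:8](cc1)[O-:3]>>[c:8]1(ccc(F)cc1)[O:3][c:5]1cc2c(cc1)oc(n2CN(CC1CCCC1)C)=O.[Cl-:9]`, and what does that word mean for it?

The bond C5-O3 forms and the bond C5-Cl9 breaks. In the substrate `n1(c2c(cc[c:5]([Cl:9])c2)oc1=O)CN(C)CC1CCCC1`, Cl9 is bonded to C5 of a benzene ring, and C5 stands para to the ring carbon that bears the ring oxygen. That benzene ring is fused to a five-membered ring that also holds a nitrogen, a carbonyl carbon and an oxygen, and the ring nitrogen carries a methylene linked to a tertiary amine. In the 4-fluorophenoxide `c1c(F)cc[c:8]([O-:3])c1`, O3 is bonded to C8 and bears the negative charge; in the products, Cl9 bears it as chloride and O3 links C5 to C8. As drawn, the step is an attack by an anion on a halogen-bearing aromatic carbon.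

How high is the barrier in bare electronic energy? How far does it shift in free energy? How far apart do the two possible zeros of the count lie? Where does the step lead?

For the numbers, the measure is gas-phase electronic energy, from the separated molecules, unless said otherwise. The origin of both geometries and energies is a neural network potential named OrbMol v2. The step has a barrier of 6.5 kcal/mol, in electronic energy, above the isolated molecules. The path was traced from a single initial conformer.

In the treatment of low modes after Grimme, each vibration's entropy lies between that of a harmonic oscillator and that of a free rotor; the softer the vibration, the closer to the rotor, and zero-point energy and enthalpy stay harmonic. On the scale of free energy (1 atm, 298 K, Grimme's treatment of low modes), the barrier from the separated molecules is 13.8 kcal/mol above its value in electronic energy. That leaves the step with a barrier of 20.3 kcal/mol, in free energy, above the separated molecules.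

The zero can also be placed at the two partners once they are bound to each other. The saddle point then has a barrier of 25.2 kcal/mol, in electronic energy, above the complex of both partners. The electronic barrier is 18.7 kcal/mol higher from the partners' complex than from the separated molecules. The free-energy counterpart is a barrier of 24.2 kcal/mol, in free energy, above the partners' complex.

This reaction has a -29.0 kcal/mol reaction energy, in electronic energy, from the first minimum to the last, where the products lie together as one complex (a count from the complex of the reactants, not from the isolated molecules). The potential was built to copy ωB97M-V with def2-TZVPD. To match DFT on like steps, the energy of the saddle point was lowered by three tenths of a kcal/mol.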